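Two bonds have to be made in `C[CH:6]=[N+:4]=[N-:2].C/[CH:3]=[CH:5]/CO>>C[C@@H:6]1[N:4]=[N:2][C@@H:3](C)[CH:5]1CO`: C6-C5 and N2-C3. The drawing shows no bond cut outright. Instead, C6-N4 drops to a single bond, and C5-C3 drops to a single bond. N4-N2 is drawn double on both sides of the arrow. The diazo compound has C6, N4 and N2 in a row, with the formal plus charge on N4 and the formal minus charge on N2, while C6 bears a methyl group and one hydrogen. The alkene joins C3, which bears a methyl group, to C5, which bears a hydroxymethyl group, and the double bond is drawn trans. C6 ends up bonded to C5 and N2 to C3, so a ring of five atoms closes, made up of C6, N4, N2, C3 and C5. That ring carries methyl groups on C6 and C3 and the hydroxymethyl group on C5, and the drawing fixes the configuration at C6 and C3, while C5, with two identical ring branches, is not a stereocentre.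

As drawn, from left to right, this step is a 1,3-dipolar cycloaddition of a diazo compound to an alkene.

Energies have to come from the path itself. For that path, what follows is electronic energy at B3LYP-D3(BJ)/def2-SVP in the gas phase, with each barrier counted from the complex of the two partners, wherever nothing else is named. For the bonds along it, the charges are IAO charges and the bond orders are of Wiberg's kind, in the IAO basis. The pairs to watch are C6 with C5 and N2 with C3. At 3% of the stretch of the path in which the bonds change, the electronic energy at B3LYP-D3(BJ)/def2-SVP in the gas phase is 9.8 kcal/mol above the complex of the two partners, with C6-C5 at 2.70 Å (bond order 0.06), N2-C3 at 2.63 Å (0.05).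

Where does the transition state lie? The transition state lies at 39% of the stretch of the path in which the bonds change. How high does it stand? The calculation arrives at a barrier that comes to 19.2 kcal/mol in electronic energy above the complex of the two partners at B3LYP-D3(BJ)/def2-SVP in the gas phase. Beside it stands a barrier that comes to 21.1 kcal/mol in electronic energy above the complex of the two partners at ωB97M-V/def2-TZVP//B3LYP-D3(BJ)/def2-SVP in the gas phase. How far have the bond changes come at the transition state? Judged by how far the bond changes have come at the transition state, 33% on average (under 40% early, over 60% late), the transition state is early; the per cent of the stretch says where it lies on the way, which is another measure. Along the path the bonds change in one stage.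

Attention returns to C6-C5 and N2-C3, the two new bonds of the ring. At 99% of the stretch of the path in which the bonds change, the electronic energy at B3LYP-D3(BJ)/def2-SVP in the gas phase is 21.3 kcal/mol below the complex of the two partners, with C6-C5 at 1.61 Å (bond order 0.94), N2-C3 at 1.66 Å (0.88). From the point at 99% of that stretch the energy has 6.4 kcal/mol yet to fall to the minimum at the product end of the path. The step comes out with a reaction energy that comes to -27.7 kcal/mol in electronic energy between the minima at the two ends of the path at B3LYP-D3(BJ)/def2-SVP in the gas phase. With the geometries unchanged, a better level, ωB97M-V/def2-TZVP, gives this step a reaction energy of -35.9 kcal/mol.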